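For the step `C[C@@H](c1ccc(Br)cc1)[CH:8]=[O+:2][BH-:3](C)C>>C[C@@H](c1ccc(Br)cc1)[CH2:8][O:2][B:3](C)C`, which bonds have to be made and broken, and what barrier belongs to it? The step drawn here, read from left to right, is a hydride shift from boron to carbon in the Lewis adduct of a borane and a carbonyl compound.

H3-C8 has to be made and B3-H3 has to be broken, and in the same step C8-O2 drops to a single bond. In the reactant, B3 is a four-coordinate boron with a formal negative charge. It bears two methyl groups, the hydrogen H3 and the oxygen O2. O2 carries a formal positive charge and has two neighbours: B3 by a single bond and C8 by a double bond. C8 is the carbonyl carbon. It bears O2, one hydrogen of its own and one carbon substituent. That substituent carbon is a stereocentre with three further groups: a methyl group, a hydrogen and a para-bromophenyl ring, a benzene ring with bromine opposite the point of attachment. B3-O2 is drawn as a single bond on both sides of the arrow. The stereocentre takes no part in the bonds that change, and its drawn configuration is the same on both sides.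

New in the product is H3-C8: C8 is now a methylene carbon bearing the former H3, its original hydrogen, O2 and the stereocentre carbon. O2 is a neutral oxygen with two single bonds, and B3 is a neutral three-coordinate boron bearing two methyl groups and O2, with no hydrogen left.

Geometries from B3LYP-D3(BJ)/def2-SVP; on them electronic energies in the gas phase, barriers from the reactant at its lowest located minimum. The barrier of this step: 11.5 kcal/mol at M06-2X/def2-TZVP; 11.5 kcal/mol at ωB97M-V/def2-TZVP; the move, 0.0 kcal/mol. That move has a median of 0.0 kcal/mol in its class (120 steps computed alike) and runs from -0.3 kcal/mol to +0.4 kcal/mol in eight of ten: this step lies inside that span. The class's median move, 0.0 kcal/mol, is small: what counts on a next step of this class computed alike is the allowance: the barrier at M06-2X/def2-TZVP with the median added came within 0.4 kcal/mol of the barrier at ωB97M-V/def2-TZVP in eight of ten or more of these steps. For this step the sum is 11.5 kcal/mol and the barrier at ωB97M-V/def2-TZVP 11.5 kcal/mol: 0.0 kcal/mol apart, within the allowance; with nothing added the two barriers lie 0.0 kcal/mol apart; this step is itself among the 120 steps counted.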